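`CC(=O)[CH:8]=[N+:1]=[N-:6].FC(F)(F)[C:2]#[N:5]`

Look at the ring of atoms in which the bonds change: C8, N1, N6, N5 and C2, drawn from two separate molecules. Here is the reaction as drawn: `CC(=O)[CH:8]=[N+:1]=[N-:6].FC(F)(F)[C:2]#[N:5]>>CC(=O)[C@H:8]1[N:1]=[N:6][N:5]=[C:2]1C(F)(F)F`. The step drawn here, read from left to right, is a 1,3-dipolar cycloaddition of a diazo compound to a cyano group.

What do you have on the reactant side? One molecule is the diazo compound `CC(=O)[CH:8]=[N+:1]=[N-:6]`. An acetyl group and one hydrogen sit on C8, and you can read a formal positive charge on N1 and a formal negative charge on N6. The other molecule is trifluoroacetonitrile, `[N:5]#[C:2]C(F)(F)F`. Its trifluoromethyl group sits on C2, and C2-N5 is the triple bond of the cyano group.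

And on the product side? You find one molecule, `CC(=O)[C@H:8]1[N:1]=[N:6][N:5]=[C:2]1C(F)(F)F`, with a ring of five atoms in which three nitrogens stand in a row, N1, N6 and N5. Which bonds are new? There are two: C8-C2 forms, joining the two carbons, and N6-N5 forms, joining the two nitrogen ends. Which bonds are gone? No bond breaks completely, but C8-N1 drops to a single bond, and C2-N5 drops from a triple to a double bond. What has become of the formal charges? N1 and N6 carry none in the product. C8 is drawn there as a stereocentre.

A single level serves throughout, B3LYP-D3(BJ)/def2-SVP in the gas phase, for geometries and harmonic frequencies too; both reaction energies are differences between the separate, relaxed molecules of the two sides, product side less reactant side; in this class two molecules become one. This step has an electronic reaction energy of -9.6 kcal/mol; with zero-point energy it stands at -6.4 kcal/mol: a correction of +3.2 kcal/mol. Every vibration keeps some energy even at absolute zero, its zero-point energy; where two molecules join, part of their translation and rotation turns into new vibrations, which add to the product side's zero-point energy. For the 22,029 computed steps of whatever class in which two molecules become one, the largest with 28 non-hydrogen atoms, the corrections centre on a median of +4.5 kcal/mol, with four in five between +3.4 kcal/mol and +5.6 kcal/mol; a step of an unknown class can go by this: add 4.5 kcal/mol to its electronic reaction energy, give or take 1.1 kcal/mol. That count is mostly of cycloadditions, though, and a whole class of any kind can lie outside its margin. The 63 steps counted for this class have their median correction at +4.0 kcal/mol, and four in five of the corrections lie between +3.2 kcal/mol and +4.6 kcal/mol; this step lies at the lower end of that range. The finer rule puts the reaction energy with zero-point energy of a further step of the class at its electronic reaction energy plus 4.0 kcal/mol, margin 0.8 kcal/mol, as far as that range reaches from the median; such a margin covers the correction alone and says nothing of how accurate either reaction energy is. Here the rule by the count of molecules yields -5.1 kcal/mol and the calculation -6.4 kcal/mol: a gap of 1.3 kcal/mol, outside that rule's margin of 1.1 kcal/mol. With the class known, -9.6 kcal/mol plus 4.0 kcal/mol comes to -5.6 kcal/mol, which leaves 0.8 kcal/mol to the computed -6.4 kcal/mol, inside the class's margin of 0.8 kcal/mol; of the two the class's rule lands nearer.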